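The forecaster thought that both new bonds would form in a single transition state, and that they need not form to the same extent. The structures before it were `C[N:7]=[N+:4]=[N-:3].CC(=O)[C:1](C)=[CH2:2]>>CC(=O)[C@@:1]1(C)[N:7](C)[N:4]=[N:3][CH2:2]1`.

As drawn, from left to right, this step is a 1,3-dipolar cycloaddition of an azide to an alkene.

Partner A is `C[N:7]=[N+:4]=[N-:3]`, which bears N3, N4 and N7, and partner B is `[CH2:2]=[C:1](C)C(C)=O`, which bears C1 and C2. N7 bears a methyl group and is joined to N4, which is joined to the end nitrogen N3. C1 bears a methyl group and a carbonyl group and is joined by the double bond to the methylene end C2. N7-C1 and N3-C2 are the new bonds, C1-C2 drops to a single bond, N7-N4 drops to a single bond, and the product holds a five-membered ring.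

How would the two new bonds compare in length? The forecaster reasoned that the ketone group on C1 would withdraw electron density and make C2 the more electrophilic site. It mistook N3 for the nucleophilic end of the dipole, which in an azide is the substituted nitrogen, here N7, and reasoned from that mistaken premise that N3-C2 should run ahead while N7-C1 should lag. The forecaster argued that the methyl and ketone groups on C1 would also get in the way of the methyl-bearing N7. The distance N7-C1 should end up longer still on that account. A clearly asynchronous transition state was expected, with N3-C2 the shorter of the two forming bonds.

How high would the barrier be? The forecaster reasoned that the barrier would mainly reflect the loss of azide linearity and of alkene planarity, plus the entropic cost of bringing two molecules together. It thought that the conjugation of the enone would be largely kept on the s-trans path. The forecaster judged that the ketone group should help and that the extra methyl on C1 should slow the step somewhat. The forecaster inferred a free-energy barrier from these terms.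

What would the transition state look like? The forecaster concluded that the transition state would be central, with bond formation partial and the ring still open.

Now the calculation. In it, the path has a single stage, and the saddle point carries a single imaginary frequency of 388i cm-1. Of the stretching of the two forming bonds in the imaginary mode, N7-C1 makes up 39%.

What lengths does the saddle point have? The optimised structure has N7-C1 measuring 2.18 Å at the transition state. The forecast of 2.40 Å for N7-C1 is 0.22 Å longer than the calculated value. For the other new bond, the same structure has N3-C2 measuring 2.07 Å. The forecast of 2.12 Å for N3-C2 is 0.05 Å longer than the calculated value and counts as a hit. The path ends with N7-C1 measuring 1.48 Å at the product end of the path and N3-C2 measuring 1.48 Å.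

How far have the bonds come at the saddle point? For that question, charges are IAO charges and bond orders are Wiberg bond orders in the IAO basis, at B3LYP-D3(BJ)/def2-SVP. The computed structure has N7-C1 with a bond order of 0.28 at the transition state and N3-C2 with a bond order of 0.42. Among the bonds already present, it has N7-N4 with a bond order of 1.44, C1-C2 with a bond order of 1.47 and N4-N3 with a bond order of 2.05. N7-C1 stands at 30% of its change in bond order, and N3-C2 stands at 42% of its change in bond order. The two forming bonds have made 36% of their change in bond order on average. The blind forecast that the transition state would be central does not hold: the transition state is early.

Energy comes next. What follows is free energy (low modes after Grimme, 1 atm) at B3LYP-D3(BJ)/def2-TZVP on geometries from B3LYP-D3(BJ)/def2-SVP in the gas phase, with each barrier counted from the separated molecules, wherever nothing else is named. What does it cost to bend each partner into shape? The electronic distortion energy of partner B at B3LYP-D3(BJ)/def2-SVP in the gas phase, 7.1 kcal/mol, is smaller than that of partner A, 23.0 kcal/mol. Against that cost stands an electronic interaction energy of -19.4 kcal/mol between the two distorted partners at the transition state at B3LYP-D3(BJ)/def2-SVP in the gas phase. The 23.0 kcal/mol of electronic energy to distort partner A, the 7.1 kcal/mol of electronic energy to distort partner B and the electronic interaction energy of -19.4 kcal/mol between them add up to the barrier of 10.7 kcal/mol in electronic energy above the separated molecules at B3LYP-D3(BJ)/def2-SVP in the gas phase.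

What separates the two sides of the reaction? The calculation has a reaction energy that comes to -1.9 kcal/mol between the separate, relaxed molecules of the two sides, in free energy (low modes after Grimme, 1 atm) at B3LYP-D3(BJ)/def2-TZVP//B3LYP-D3(BJ)/def2-SVP in the gas phase.

How high is the barrier in free energy? With the saddle point and the minima on both sides kept as optimised at B3LYP-D3(BJ)/def2-SVP, the barrier in free energy (low modes after Grimme, 1 atm) above the separated molecules in the gas phase comes to 24.9 kcal/mol at B3LYP-D3(BJ)/def2-SVP, 28.2 kcal/mol at M06-2X/6-31G(d), 33.4 kcal/mol at M06-2X/def2-TZVP, 28.7 kcal/mol at ωB97X-D/def2-SVP and 29.4 kcal/mol at B3LYP-D3(BJ)/def2-TZVP. The blind forecast of 30.0 kcal/mol for the barrier in free energy (low modes after Grimme, 1 atm) above the separated molecules at B3LYP-D3(BJ)/def2-TZVP//B3LYP-D3(BJ)/def2-SVP in the gas phase lies 0.6 kcal/mol over the calculated value and counts as a hit. For steps of this kind the more reliable ωB97M-V/def2-TZVP puts the reaction energy about 10 kcal/mol lower than B3LYP-D3(BJ)/def2-TZVP does, which would make it about -12 kcal/mol in free energy for this step.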